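On seeing `C/[C:9](N)=[C:4](\C)[CH2:1][CH:3]=O` beside `[CH2:1]=[C:4](C)[C:9](C)(N)[CH:3]=O`, the forecaster thought of an acyl transfer inside one molecule. The formyl carbon C3 leaves C1 and ends on C9: C1-C3 breaks and C9-C3 forms. In the drawn structures C9-C4 drops to a single bond, and C1-C4 rises to a double bond. The reacting atoms C1, C4, C9 and C3 make up a ring of four atoms at the transition state.

What would hold such a ring up? The forecaster mistakenly reasoned that the amino group on C9 makes that carbon the nucleophilic end of the enamine, when that end is in fact the far carbon, C4. It reasoned from this mistaken premise that C9 could attack the carbonyl carbon while the old bond loosens. The carbonyl oxygen and the amino nitrogen were expected to steady the separation of charge that would go with this.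

How high should the barrier be? The forecaster argued that pressing a carbonyl carbon into a four-centre arrangement would be costly. It thought that the amino group and the carbonyl group would make the closed-shell route tolerable, and its figure for the barrier was guessed from that balance.

Where on the path should the saddle point lie? The forecaster reasoned that the product gives up the enamine conjugation for an isolated alkene and an aldehyde with an amino group next to it. It expected a step close to thermoneutral or mildly uphill, so it expected a central transition state.

How long should the two partial bonds be? The forecaster expected both to be stretched, and it expected the breaking bond to be the shorter of the two.

Now to the optimised structures, beginning with the new bond. The saddle point has a C9-C3 distance of 2.14 Å at the transition state, and the bond ends as a C9-C3 distance of 1.54 Å at the product end of the path. For this contact, the blind forecast of 2.15 Å for C9-C3 at the transition state is 0.01 Å longer than the calculated value and counts as a hit.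

The old bond comes next. It starts from a C1-C3 distance of 1.51 Å at the reactant end of the path and reaches a C1-C3 distance of 2.17 Å at the transition state. The forecast of 2.05 Å for C1-C3 is 0.12 Å shorter than the calculated value and counts as a hit.

How far have the bonds come by then? A word on the bookkeeping: the charges are IAO charges and the bond orders are of Wiberg's kind, in the IAO basis, at B3LYP-D3(BJ)/def2-SVP. By that count, C1-C3 stands at 68% of its change in bond order at the transition state, while C9-C3 stands at 27% of its change in bond order. The carbon frame between them shows a bond order of 1.17 for C1-C4 and a bond order of 1.14 for C9-C4. In the calculation, on average the two forming and breaking bonds stand at 47% of their change in bond order. As to the place of the saddle point on the path, the blind forecast that the transition state would be central holds: this is a central transition state.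

What remains is the height of the climb. For this, energies are given in electronic energy at ωB97M-V/def2-TZVP//B3LYP-D3(BJ)/def2-SVP in the gas phase, unless something else is named, and a barrier is counted from the minimum at the reactant end of the path. The two ends of the path are separated by a reaction energy in electronic energy between the minima at the two ends of the path at ωB97M-V/def2-TZVP//B3LYP-D3(BJ)/def2-SVP in the gas phase that comes to 3.2 kcal/mol. Across the three functionals, the barrier in electronic energy above the minimum at the reactant end of the path in the gas phase, always with the saddle point and the minima on both sides as optimised at B3LYP-D3(BJ)/def2-SVP, comes to 50.0 kcal/mol at B3LYP-D3(BJ)/def2-SVP, 51.5 kcal/mol at M06-2X/def2-TZVP and 53.4 kcal/mol at ωB97M-V/def2-TZVP. Regarding that height, the blind forecast of 38.0 kcal/mol for the barrier in electronic energy above the minimum at the reactant end of the path at ωB97M-V/def2-TZVP//B3LYP-D3(BJ)/def2-SVP in the gas phase lies 15.4 kcal/mol under the calculated value.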